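`C/[N:7]=[N+:8](\C)[N-:5]C(=O)C(F)(F)F.C1CC1[CH:3]=[CH2:2]>>C[N:7]1[N:8](C)[N:5](C(=O)C(F)(F)F)[CH2:2][C@@H:3]1C1CC1`

`C/[N:7]=[N+:8](\C)[N-:5]C(=O)C(F)(F)F.C=CC[CH:3]=[CH2:2]>>C=CC[C@H:3]1[N:7](C)[N:8](C)[N:5](C(=O)C(F)(F)F)[CH2:2]1`

Taken from left to right as drawn, the one reaction is a 1,3-dipolar cycloaddition of an azimine to an alkene and so is the other.

The cyclopropyl member and the allyl member share one azimine on the left-hand side: a chain of three nitrogen atoms, N7, N8 and N5, with a methyl group on N7, a methyl group on N8 and a trifluoroacetyl group on N5. N8 carries the formal positive charge and N5 the formal negative charge. Beside the azimine stands, in each member, an alkene with the double bond C3-C2, in which C2 is the terminal methylene carbon and C3 carries the one substituent.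

The right-hand side of each member is a single molecule, built on a saturated ring of five atoms: N7, N8, N5, C2 and C3. The formal charges are gone. The right-hand side has two bonds that the left-hand side lacks: N7-C3 and N5-C2 are new bonds. N7-N8 drops to a single bond, and C3-C2 drops to a single bond. No bond between these atoms is gone outright.

The one group that is changed is the substituent on C3: a cyclopropyl group in the cyclopropyl member, and in the allyl member an allyl group, bonded to C3 through its methylene carbon. C3 is itself an atom whose bonds change. On the left-hand side the group sits directly on this alkene carbon, and on the right-hand side directly on the ring carbon bonded to N7 and C2.

One definition serves both members: right-hand side less left-hand side, taken between the separate, relaxed molecules of the two sides; what is compared throughout is the electronic reaction energy at B3LYP-D3(BJ)/def2-SVP; lower means more negative or less positive, and a lower member is named only where the two differ by more than 1.0 kcal/mol; the four numbers rest on the structures optimised in the gas phase.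

In the gas phase the reaction energy of the cyclopropyl member is -42.8 kcal/mol and that of the allyl member -45.6 kcal/mol, so that the allyl member lies 2.8 kcal/mol lower.

Taken in a conductor-like polarizable continuum model of toluene, the reaction energy is -39.2 kcal/mol in the cyclopropyl member's case and -42.3 kcal/mol in the allyl member's, so that the allyl member lies 3.1 kcal/mol lower.

Subtracting the cyclopropyl member's reaction energy from the allyl member's gives the energy of a formal exchange: the allyl member's reaction forwards, the cyclopropyl member's backwards.

The shifts from the gas phase to the conductor-like model of toluene are +3.6 kcal/mol (the cyclopropyl member) and +3.3 kcal/mol (the allyl member); with its sign, the difference is -2.8 kcal/mol before and -3.1 kcal/mol after the change, 0.3 kcal/mol apart.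

For this class the count runs over 289 pairs, which draw on 214 reactions: one reaction energy shifts by 3.3 kcal/mol and a pair's difference by 0.5 kcal/mol (median sizes); in eight pairs out of ten the difference changes by 0.9 kcal/mol at most; 224 pairs can be ranked in the gas phase, and in the conductor-like model of toluene the ranking is unchanged in 207, reversed in none and lost, as too close, in 17; this pair was itself counted.

On a further pair from this class, estimate the difference in the conductor-like model of toluene by the one in the gas phase; eight times out of ten the two lie within 0.9 kcal/mol; of the 224 ranked pairs the ranking survives in 207; the 0.5 kcal/mol of a difference compares with 3.3 kcal/mol for a reaction energy on its own: at least double; the counts compare one setting with the other and give no verdict on the continuum model.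

The rule, applied to this pair, misses by 0.3 kcal/mol, within the 0.9 kcal/mol allowed; the allyl member stays the lower member, in the gas phase and in the conductor-like model of toluene.

How often such an estimate holds was counted on some computed cases of the class; for further cases it may hold less often.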